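In `FC(F)(F)/[C:1](=[CH:3]\CCCC[CH:2]=[CH2:5])[CH:4]=[CH2:9]>>FC(F)(F)[C:1]1=[CH:4][CH2:9][CH2:5][C@H:2]2CCCC[C@H:3]21`, the new bonds are C3-C2 and C9-C5. The step drawn here, read from left to right, is an intramolecular Diels-Alder reaction.

What is the reactant? It is a single open chain with no ring. C3 is double-bonded to C1, C1 is joined by a single bond to C4, and C4 is double-bonded to C9. A tether of four methylene groups runs from C3 to C2, and C2 is double-bonded to C5.

Which bonds are gone on the product side? Three double bonds are gone: C3-C1, C4-C9 and C2-C5 each drops to a single bond. C1-C4 rises to a double bond.

What is the product? It is a bicycle of two six-membered rings that share the new bond C3-C2. One ring runs through C1, C4, C9, C5, C2 and C3. The other holds C2, C3 and the four methylene groups of the tether.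

What sits at the reacting atoms? C1 bears the trifluoromethyl group, and C4 bears one hydrogen. C3 and C2 each bear one hydrogen and one end of the tether. C9 and C5 are methylene ends in the reactant and ring methylene groups in the product.

Electronic energies in the gas phase are used throughout; the two levels differ in how the energy is computed, not in the structures: the geometries are those of B3LYP-D3(BJ)/def2-SVP; reaction energies are differences between the reactant and the product, each at its lowest located minimum. This step's reaction energy is -46.4 kcal/mol at M06-2X/def2-TZVP and -48.9 kcal/mol at ωB97M-V/def2-TZVP, a shift of -2.5 kcal/mol. For this class (360 counted steps), shifts run from -4.0 kcal/mol to -2.5 kcal/mol in eight cases of ten, with a median of -3.2 kcal/mol; this step is among those counted and lies at the upper end of that span. For a further step of this class, its reaction energy at M06-2X/def2-TZVP less 3.2 kcal/mol stands for the one at ωB97M-V/def2-TZVP, give or take 0.8 kcal/mol, that span's farthest reach from its median; such a margin covers the move from one level to the other and says nothing of the error left at the second. This step by the rule: -46.4 kcal/mol less 3.2 kcal/mol comes to -49.6 kcal/mol; the calculation at ωB97M-V/def2-TZVP has -48.9 kcal/mol, 0.7 kcal/mol away, inside the margin.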